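`Fc1ccc[n:8][c:3]1[N:5]=[N+:4]=[N-:1]>>Fc1ccc[n:8]2[n:1][n:4][n:5][c:3]12`

`C[Si](C)(C)Cc1ccc[n:8][c:3]1[N:5]=[N+:4]=[N-:1]>>C[Si](C)(C)Cc1ccc[n:8]2[c:3]1[n:5][n:4][n:1]2`

Taken from left to right as drawn, each of the two reactions is an azide-tetrazole ring closure.

The single change between the two structures: where the fluoro member has a fluorine atom, the (trimethylsilyl)methyl member has a (trimethylsilyl)methyl group, joined to the ring through its methylene carbon. The left-hand side of each reaction is a pyridine ring with an azide chain on C3, the ring carbon bonded to the ring nitrogen N8. The chain runs outward from C3 through N5 and N4 to N1 at its free end, with a positive formal charge on N4 and a negative one on N1. The right-hand side is a fused bicycle with no formal charges: the six-membered ring shares C3 and N8 with a five-membered ring made of N8, N1, N4, N5 and C3, so four nitrogens and one carbon. New on the right-hand side is N8-N1, which closes that ring, and C3-N5 gains double-bond character. No bond is gone. On the left-hand side the changed group sits on the ring carbon next to C3. On the right-hand side it sits on that same carbon, next to the fusion atom C3, with N8, N1, N4 and N5 further off.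

Gas phase and electronic energy are common to the four reaction energies; two reaction energies within 1.0 kcal/mol of each other are too close to call; otherwise the more negative one is named as the lower; the structures of reactants and products were optimised once, at B3LYP-D3(BJ)/def2-SVP, and both levels use them; for both members the reaction energy is taken between the reactant and the product, each at its lowest located minimum, right-hand side less left-hand side.

At B3LYP/def2-SVP the fluoro member shows a reaction energy of 3.1 kcal/mol, the (trimethylsilyl)methyl member one of -0.5 kcal/mol, so that the (trimethylsilyl)methyl member lies 3.6 kcal/mol lower.

At B3LYP-D3(BJ)/def2-SVP the reaction energy of the fluoro member is 2.4 kcal/mol and that of the (trimethylsilyl)methyl member -0.9 kcal/mol; the two differ by 3.3 kcal/mol, with the (trimethylsilyl)methyl member the lower.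

The difference, the (trimethylsilyl)methyl member's reaction energy less the fluoro member's, is itself a reaction energy: that of a formal exchange, the (trimethylsilyl)methyl member's reaction run forwards and the fluoro member's run backwards.

Putting B3LYP-D3(BJ)/def2-SVP in place of B3LYP/def2-SVP shifts the fluoro member's reaction energy by -0.7 kcal/mol and the (trimethylsilyl)methyl member's by -0.4 kcal/mol; that takes the difference from -3.6 kcal/mol to -3.3 kcal/mol: a change of 0.3 kcal/mol.

In this class, where 447 pairs of 391 reactions are counted, the median sizes are 0.7 kcal/mol for the shift of a reaction energy and 0.1 kcal/mol for the change of a difference; in eight pairs out of ten the change stays at 0.1 kcal/mol or less; 166 pairs can be ranked at B3LYP/def2-SVP, and at B3LYP-D3(BJ)/def2-SVP the ranking is unchanged in 159, reversed in none and lost, as too close, in 7; this pair is one of the pairs counted for the class.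

For one more pair from the class, carry the difference at B3LYP/def2-SVP over unchanged; eight times out of ten the difference at B3LYP-D3(BJ)/def2-SVP lies within 0.1 kcal/mol of that; the ranking is kept in 159 of 166 ranked pairs; a difference changes by 0.1 kcal/mol in the median, a reaction energy on its own shifts by 0.7 kcal/mol: at least twice as much; the 0.1 kcal/mol reflects how the differences scatter, not how accurate either level is.

The rule, applied to this pair, misses by 0.3 kcal/mol, outside the 0.1 kcal/mol allowed; the ranking is the same both times: the (trimethylsilyl)methyl member lies lower at B3LYP/def2-SVP and at B3LYP-D3(BJ)/def2-SVP.

How often such an estimate holds was counted on some computed cases of the class; for further cases it may hold less often.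

On the same geometries the more reliable ωB97M-V/def2-TZVP gives reaction energies of -3.5 kcal/mol for the fluoro member and -6.6 kcal/mol for the (trimethylsilyl)methyl member. In electronic energy the step for the fluoro member is therefore downhill, not uphill.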